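The question is how high the barrier of the step `O=[C:5]1[CH:6]=[C:4](C2OCCO2)[C@H:7]1Cl>>O=[C:5]=[CH:6]/[C:4](C1OCCO1)=[CH:7]/Cl` stands and what its transition state looks like.

To the forecaster, the two structures suggested first of all that a four-membered ring would open to a conjugated chain. The forecaster reasoned that this gain should drive the reaction.

The drawing itself shows the following. In the reactant, the ring runs through C5, C6, C4 and C7. C5 carries the carbonyl oxygen, C7 carries the chlorine and one hydrogen, and C4 carries a five-membered ring with two oxygens. C6 and C4 share the double bond of the ring. In the product, the chain runs from C5 through C6 and C4 to C7, and the oxygen, the chlorine and the five-membered ring all stay on their carbons. C5-C7 breaks, C5-C6 rises to a double bond, C4-C7 rises to a double bond, and C6-C4 drops to a single bond.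

The step drawn here, read from left to right, is an electrocyclic ring opening of a cyclobutenone to a vinylketene.

The forecaster reasoned that the barrier would be set mostly by the cost of partly breaking C5-C7 while the conjugation of the chain was still missing. The forecaster thought that the chlorine on C7 would rotate outward. It argued that this motion should lower the barrier somewhat, since the filled orbitals of the chlorine would avoid the end of the opening system. The forecaster concluded with a figure for the barrier that already allowed for this chlorine effect. For the transition state, the forecaster pictured C5-C7 stretched well beyond a single bond, with its two carbons still some way from separation. The forecaster judged that the electronic reorganization would be partly complete at that point, and it concluded that the transition state would be central.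

The calculation starts with the path itself. Along it, the path has a single stage, and the saddle point carries a single imaginary frequency of 567i cm-1.

The next question is the length of the ring bond that breaks. The optimised structures give C5-C7 measuring 1.57 Å at the reactant end of the path and C5-C7 measuring 2.09 Å at the transition state. The forecast of 2.10 Å for C5-C7 came out 0.01 Å too long, which counts as a hit.

The electrons come next, and for them by bond order is meant the Wiberg bond order in the IAO basis, by charge the IAO charge, at B3LYP-D3(BJ)/def2-SVP. The two carbons of the breaking bond are the natural place to begin. The calculation sets 0.38 e on C5 at the reactant end of the path against 0.39 e on C5 at the transition state. Its partner atom shows -0.15 e on C7 at the reactant end of the path against -0.24 e on C7 at the transition state.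

The four bonds on the list then describe the saddle point itself. The ring bond appears as C5-C7 with a bond order of 0.42, beside C6-C4 with a bond order of 1.41. The two bonds that gain double-bond character in the drawing stand as C5-C6 with a bond order of 1.32 and C4-C7 with a bond order of 1.30. C5-C7 has covered 56% of the way to its product bond order. The blind forecast that the transition state would be central holds: the saddle point is central.

That leaves the energies. For these, the level is M06-2X/def2-TZVP//B3LYP-D3(BJ)/def2-SVP in the gas phase and the energies are given in free energy (low modes after Grimme, 1 atm), unless something else is named; a barrier is counted from the reactant at its lowest located minimum. The step as a whole has a reaction energy in free energy (low modes after Grimme, 1 atm) between the separate, relaxed molecules of the two sides at M06-2X/def2-TZVP//B3LYP-D3(BJ)/def2-SVP in the gas phase that comes to -7.5 kcal/mol. Reaching the saddle point takes a barrier in free energy (low modes after Grimme, 1 atm) above the reactant at its lowest located minimum at M06-2X/def2-TZVP//B3LYP-D3(BJ)/def2-SVP in the gas phase that comes to 23.1 kcal/mol. The blind forecast of 27.0 kcal/mol for the barrier in free energy (low modes after Grimme, 1 atm) above the reactant at its lowest located minimum at M06-2X/def2-TZVP//B3LYP-D3(BJ)/def2-SVP in the gas phase came out 3.9 kcal/mol too high.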